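`C/[N:2]=[N+:8](\C)[N-:7]C(=O)C(F)(F)F.COC[C:9]#[CH:6]>>COC[C:9]1=[CH:6][N:2](C)[N:8](C)[N:7]1C(=O)C(F)(F)F`

`C/[N:2]=[N+:8](\C)[N-:7]C(=O)C(F)(F)F.CC[C:9]#[CH:6]>>CC[C:9]1=[CH:6][N:2](C)[N:8](C)[N:7]1C(=O)C(F)(F)F`

Each of the two reactions drawn here, read from left to right, is a 1,3-dipolar cycloaddition of an azimine to an alkyne.

The one change between the two structures lies on C9 of the alkyne: the methoxymethyl member carries a methoxymethyl group there, and the ethyl member an ethyl group. In the methoxymethyl member, the atom bound to C9 is a methylene carbon joined to an ether oxygen, which bears a methyl group; in the ethyl member, that methylene carbon bears a methyl group directly. All else is common to both members. The azimine is a chain of three nitrogens, N2, N8 and N7. N2 and N8 each bear a methyl group and are joined by a double bond; N8 carries the positive formal charge, and N7 carries the negative one and bears a trifluoroacetyl group. The alkyne is terminal: C6 bears a hydrogen, and C9 is its inner carbon. In each member two bonds form, N2-C6 and N7-C9, and no bond is drawn as breaking. N2-N8 drops to a single bond, and C6-C9 drops to a double bond. The changed group stands directly on C9, an atom that gains a bond. Each product is a neutral five-membered ring of N2, N8, N7, C9 and C6.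

Which barrier is the lower is said only for gaps over 1.0 kcal/mol; the geometries come from B3LYP-D3(BJ)/def2-SVP for both kinds of energy, the harmonic frequencies from the same level; the level and the medium stay the same throughout: B3LYP-D3(BJ)/def2-SVP, in the gas phase; both members' barriers are counted from the separated molecules; a free energy here means 298.15 K and an ideal gas at 1 atm for every molecule; at the saddle point the two molecules move as one: of two molecules' translation and rotation only one molecule's is left, and the free energy counts that loss where the electronic energy does not. In electronic energy one finds a barrier of 3.5 kcal/mol for the methoxymethyl member and of 5.4 kcal/mol for the ethyl member: the two lie 1.9 kcal/mol apart, and the methoxymethyl member has the lower barrier. The methoxymethyl member's barrier stands at 18.0 kcal/mol and the ethyl member's at 19.7 kcal/mol in free energy: the two lie 1.7 kcal/mol apart, and the methoxymethyl member has the lower barrier. With the change of the kind of energy the methoxymethyl member's barrier moves by +14.5 kcal/mol and the ethyl member's by +14.3 kcal/mol; the gap between the two, counted as the ethyl member's barrier less the methoxymethyl member's, changes from +1.9 kcal/mol to +1.7 kcal/mol, by 0.2 kcal/mol. With 532 pairs of 359 reactions of this class counted, the same change of the kind of energy moves a barrier by 13.1 kcal/mol in the median and a pair's gap by 0.5 kcal/mol, sizes without sign; eight of ten gaps move by 1.0 kcal/mol or less; 355 of the pairs have a gap that is called in electronic energy: in free energy the order is kept in 315 of these, turned round in 1 and too close to call in 39; the count holds this pair too. For a further pair of this class, the gap in electronic energy stands for the gap in free energy, give or take 1.0 kcal/mol in eight cases of ten; a barrier by itself moves by 13.1 kcal/mol in the median, at least twice as far as a gap (0.5 kcal/mol); none of these numbers says how accurate the harmonic treatment is. Worked on this pair: a move of 0.2 kcal/mol, within the 1.0 kcal/mol that eight of ten keep; the order of the two holds, with the methoxymethyl member the lower in electronic energy as in free energy.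

How often such an estimate holds was counted on some computed cases of the class; for further cases it may hold less often.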